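I start with what the drawing shows me. The diene is `[CH2:8]=[CH:1][C:9](=[CH2:4])Cl`. Its chain runs from C8 through C1 and C9 to C4, and the chlorine sits on C9. The partner is `[CH2:3]=[C:2](F)C(=O)OC`. Its C2 carries both the fluorine and the ester group, while C3 is a plain methylene end. The product is `COC(=O)[C@:2]1(F)[CH2:3][CH2:8][CH:1]=[C:9](Cl)[CH2:4]1`, a six-membered carbocycle. I commit to the bookkeeping. C8-C3 forms. C4-C2 forms. C1-C9 rises to a double bond. C8-C1 drops to a single bond, C9-C4 drops to a single bond, and C3-C2 drops to a single bond. The reacting atoms make a ring of six at the saddle point, and this path is the endo one.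

Now, how high is the climb? The forecaster reasoned that the ester group and the fluorine pull density out of the alkene, so that the diene would act as the donor. It thought that the two substituents on C2 should hamper the new bond there. It also judged that placing the chlorine-bearing carbon and the ester-bearing carbon in this relation would be the electronically poorer pairing. Both points should push the barrier above that of a plain diene with a plain acrylate. For the reaction energy, the forecaster argued that trading two pi bonds for two sigma bonds should release a lot of energy, and that the new quaternary carbon would trim it slightly.

I need a convention before any energy: what follows is electronic energy at ωB97M-V/def2-TZVP on geometries from B3LYP-D3(BJ)/def2-SVP in the gas phase wherever nothing else is named, with each barrier counted from the separated molecules. With that fixed, the calculation finds a barrier of 19.1 kcal/mol in electronic energy above the separated molecules at ωB97M-V/def2-TZVP//B3LYP-D3(BJ)/def2-SVP in the gas phase. On the height of the climb, the blind forecast of 17.5 kcal/mol for the barrier in electronic energy above the separated molecules at ωB97M-V/def2-TZVP//B3LYP-D3(BJ)/def2-SVP in the gas phase was 1.6 kcal/mol too low, which counts as a hit. The other side of the profile comes next, with a reaction energy of -50.3 kcal/mol in electronic energy between the separate, relaxed molecules of the two sides at ωB97M-V/def2-TZVP//B3LYP-D3(BJ)/def2-SVP in the gas phase. The blind forecast of -40.0 kcal/mol for the reaction energy in electronic energy between the separate, relaxed molecules of the two sides at ωB97M-V/def2-TZVP//B3LYP-D3(BJ)/def2-SVP in the gas phase was 10.3 kcal/mol too high.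

One saddle point, several levels. On the same geometries, the barrier in electronic energy above the separated molecules in the gas phase, always with the saddle point and the minima on both sides as optimised at B3LYP-D3(BJ)/def2-SVP, comes to 11.5 kcal/mol at B3LYP-D3(BJ)/def2-SVP, 11.3 kcal/mol at B3LYP-D3(BJ)/6-31G(d), 18.1 kcal/mol at M06-2X/def2-TZVP, 10.1 kcal/mol at PBE0-D3(BJ)/def2-SVP and 19.1 kcal/mol at ωB97M-V/def2-TZVP. I take the shifts one at a time against the geometry's own level. To begin, going from B3LYP-D3(BJ)/def2-SVP to B3LYP-D3(BJ)/6-31G(d)//B3LYP-D3(BJ)/def2-SVP, in electronic energy in the gas phase, moves the barrier, counted from the separated molecules, by 0.2 kcal/mol, which counts as about the same. Next, going from B3LYP-D3(BJ)/def2-SVP to PBE0-D3(BJ)/def2-SVP//B3LYP-D3(BJ)/def2-SVP, in electronic energy in the gas phase, lowers the barrier, counted from the separated molecules, by 1.4 kcal/mol. And then going from B3LYP-D3(BJ)/def2-SVP to M06-2X/def2-TZVP//B3LYP-D3(BJ)/def2-SVP, in electronic energy in the gas phase, raises the barrier, counted from the separated molecules, by 6.7 kcal/mol.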